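Which bonds have to be made and broken in `C[N:3]1[CH2:4][C@:2](C)(Oc2ccccc2)[C:8]1=O>>C[N:3]=[C:8]=O.C[C:2](Oc1ccccc1)=[CH2:4]`? Two bonds break, C2-C8 and C4-N3, and no new pair of atoms is joined. C2-C4 rises to a double bond. N3-C8 rises to a double bond. The reactant is drawn with a four-membered ring. C2 carries a methyl group and a phenoxy group, N3 carries a methyl group, and C8 carries the carbonyl oxygen.

The step drawn here, read from left to right, is a [2+2] cycloreversion of a beta-lactam to an alkene and an isocyanate.

How high is the saddle point of this step, and what exactly does the word barrier mean here? One saddle point can be quoted with several correct numbers, so the terms have to be fixed before any of them is trusted. Here they are: the level is ωB97M-V/def2-TZVP//B3LYP-D3(BJ)/def2-SVP in the gas phase, the energies are given in electronic energy and a barrier is counted from the reactant at its lowest located minimum, unless something else is named. On those terms the step has a barrier of 62.9 kcal/mol above the reactant at its lowest located minimum, in electronic energy at ωB97M-V/def2-TZVP//B3LYP-D3(BJ)/def2-SVP in the gas phase.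

That figure leaves the vibrations of the nuclei out of account. What becomes of the barrier once zero-point energy is counted? The calculation places it at a barrier of 59.3 kcal/mol above the reactant at its lowest located minimum, in electronic energy with zero-point energy at ωB97M-V/def2-TZVP//B3LYP-D3(BJ)/def2-SVP in the gas phase. Passing to the next kind of energy, the step shows a barrier of 59.8 kcal/mol above the reactant at its lowest located minimum, in enthalpy at ωB97M-V/def2-TZVP//B3LYP-D3(BJ)/def2-SVP in the gas phase.

The quantity that enters the rate of a step is the difference between saddle point and reactant with thermal and entropic terms included at a given temperature and pressure. The harmonic treatment comes first, with a barrier of 57.9 kcal/mol above the reactant at its lowest located minimum, in free energy (harmonic, 1 atm) at ωB97M-V/def2-TZVP//B3LYP-D3(BJ)/def2-SVP in the gas phase. What rests on the low modes? The treatment after Grimme yields a barrier of 58.6 kcal/mol above the reactant at its lowest located minimum, in free energy (low modes after Grimme, 1 atm) at ωB97M-V/def2-TZVP//B3LYP-D3(BJ)/def2-SVP in the gas phase. And what of the standard state? The harmonic treatment now stands at a barrier of 57.9 kcal/mol above the reactant at its lowest located minimum, in free energy (harmonic, 1 M) at ωB97M-V/def2-TZVP//B3LYP-D3(BJ)/def2-SVP in the gas phase. The treatment after Grimme stands at a barrier of 58.6 kcal/mol above the reactant at its lowest located minimum, in free energy (low modes after Grimme, 1 M) at ωB97M-V/def2-TZVP//B3LYP-D3(BJ)/def2-SVP in the gas phase.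

One question remains open: what happens when the geometries stay as they are and only the level of the energy is exchanged? Here, with the saddle point and the minima on both sides kept as optimised at B3LYP-D3(BJ)/def2-SVP, the barrier in electronic energy above the reactant at its lowest located minimum in the gas phase comes to 61.6 kcal/mol at B3LYP-D3(BJ)/def2-SVP, 59.1 kcal/mol at B3LYP-D3(BJ)/6-31G(d), 55.8 kcal/mol at B3LYP-D3(BJ)/def2-TZVP, 68.0 kcal/mol at PBE0-D3(BJ)/def2-SVP and 62.9 kcal/mol at ωB97M-V/def2-TZVP. Each of these can also be held against the level of the geometry itself. Taking them in turn, set against B3LYP-D3(BJ)/def2-SVP, B3LYP-D3(BJ)/6-31G(d)//B3LYP-D3(BJ)/def2-SVP lowers the barrier, counted from the reactant at its lowest located minimum, by 2.5 kcal/mol; both barriers are in electronic energy in the gas phase. Next, set against B3LYP-D3(BJ)/def2-SVP, B3LYP-D3(BJ)/def2-TZVP//B3LYP-D3(BJ)/def2-SVP lowers the barrier, counted from the reactant at its lowest located minimum, by 5.8 kcal/mol; both barriers are in electronic energy in the gas phase. Finally, set against B3LYP-D3(BJ)/def2-SVP, PBE0-D3(BJ)/def2-SVP//B3LYP-D3(BJ)/def2-SVP raises the barrier, counted from the reactant at its lowest located minimum, by 6.4 kcal/mol; both barriers are in electronic energy in the gas phase.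

Where does the path lead? The geometry's own level has a reaction energy that comes to 5.6 kcal/mol between the minima at the two ends of the path, in electronic energy at B3LYP-D3(BJ)/def2-SVP in the gas phase. The calculation ends with a reaction energy that comes to 8.2 kcal/mol between the minima at the two ends of the path, in electronic energy at ωB97M-V/def2-TZVP//B3LYP-D3(BJ)/def2-SVP in the gas phase.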